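`NC(=O)CC[CH:3]=[O:7].O[CH3:9]`

Read off the drawing: C3 is an aldehyde carbon at one end of a chain with a primary amide at the other end, and C9 is the methyl carbon of methanol, bonded to its hydroxyl group: `NC(=O)CC[CH:3]=[O:7].O[CH3:9]>>NC(=O)CC[CH:3]([OH:7])[CH2:9]O`. A carbon-carbon bond forms, a hydrogen-oxygen bond forms, a carbon-hydrogen bond breaks and a carbon-oxygen double bond becomes a single bond: this pattern the step shares with the other members of its class, steps that start from two molecules, all from a public data set, all recomputed at one level. For the class it counts which bonds change and which of them share an atom, nothing else in the molecules; no member has more than 10 non-hydrogen atoms. The first molecule is an aldehyde with a chain of four carbons: the amide carbon, two methylene carbons and the carbonyl carbon C3. C3 bears one hydrogen, O7 by a double bond, and the methylene group that leads to the amide, whose carbon stands three bonds away from C3. O7 is bonded to C3 alone. The second molecule is methanol: C9 bears three hydrogens, H9 among them, and the hydroxyl oxygen. Neither molecule carries a formal charge, and C3 and C9 start out in separate molecules. In this step C9-H9 breaks, C3-C9 forms, O7-H9 forms and C3-O7 drops to a single bond. At the saddle point C3, O7, H9 and C9 form a ring of four atoms. The product is a diol with its two hydroxyl groups on neighbouring carbons: C3 now bears the new hydroxyl group, one hydrogen, the chain to the amide and C9, and C9 bears two hydrogens, its own hydroxyl group and C3. Measured from the separated molecules, the two barriers share one level, B3LYP-D3(BJ)/def2-SVP in the gas phase, which also gave geometries and harmonic frequencies; in this class two molecules meet at the saddle point. The energy that vibrations keep at absolute zero, the zero-point energy, differs between starting point and saddle point: that difference is added to the electronic barrier. A correction of -1.0 kcal/mol leads from this step's barrier of 72.3 kcal/mol in electronic energy to 71.3 kcal/mol with zero-point energy. Over 86 counted steps of the class: a median correction of -2.0 kcal/mol, -2.9 kcal/mol to -1.0 kcal/mol for four in five; this step's correction lies at the upper end of that range. A margin of 1.0 kcal/mol around the electronic barrier less 2.0 kcal/mol took in at least four in five of these steps: keep it for a further step. Applied here the rule yields 70.3 kcal/mol, the calculation 71.3 kcal/mol; that leaves 1.0 kcal/mol, which is inside the margin.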